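Student: In this step two hydrogens cross from one end of the chain to the other; where along the path does each one move, and how high is the barrier?

Let us begin with what the drawing shows. The reactant is `[H]/[N:8]=[CH:7]/OC[CH:3](N)[CH2:4]O` and the product is `N/[C:3](CO[CH2:7][NH2:8])=[CH:4]/O`. C3 carries an amino group and the hydrogen H3, and it is joined to C4, which carries a hydroxyl group and the hydrogen H4. From C3 a methylene group and an ether oxygen lead on to C7, and C7 is doubly bonded to N8, which bears one hydrogen of its own. Four bonds to hydrogen are at stake. C3-H3 breaks and C7-H3 forms, and this carries H3 from carbon to carbon. C4-H4 breaks and N8-H4 forms, and this carries H4 from carbon to nitrogen. In the drawn structures C3-C4 rises to a double bond, while C7-N8 drops to a single bond. At the transition state the reacting atoms form a ring of six atoms.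

What would one expect from the structures alone? The forecaster reasoned that the amino group on C3 should make H3 hydride-like and well suited to go to the imine carbon. It thought that H4 would move in a more proton-like way to the basic nitrogen, helped by positive character that should develop at C3 once H3 has begun to leave. The forecaster therefore expected C3-H3 to change before C7-H3 and the path to run in two stages over a single transition state. It argued that the barrier should be high because two strong bonds from carbon to hydrogen have to break, and that the amino, hydroxyl and imine groups would lower it somewhat. The transition state was expected to be central.

Now we walk along the path. Two conventions first: the level is B3LYP-D3(BJ)/def2-SVP in the gas phase and the energies are given in electronic energy, unless something else is named; a barrier is counted from the minimum at the reactant end of the path. Also, bond orders are Wiberg bond orders in the IAO basis and charges are IAO charges.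

Look at the start of the stretch, and at where H3 and H4 stand between their old and new partners: 1% into the stretch of the path in which the bonds change, the electronic energy at B3LYP-D3(BJ)/def2-SVP in the gas phase stands at 34.1 kcal/mol above the minimum at the reactant end of the path; C7-H3 is 1.80 Å long (bond order 0.08), N8-H4 is 2.22 Å long (0.02), C3-H3 is 1.13 Å long (0.84), C4-H4 is 1.10 Å long (0.93).

The next thing to ask is whether the two hydrogens travel as a pair. On that question, along the path C4-H4 lags behind C3-H3. For the new bonds, along the path N8-H4 lags behind C7-H3.

Where does the top of the path lie? In the calculation, the transition state comes at 55% of the stretch of the path in which the bonds change. The climb to it comes out as a 62.8 kcal/mol barrier in electronic energy above the minimum at the reactant end of the path at B3LYP-D3(BJ)/def2-SVP in the gas phase. A single-point energy on the same geometries yields a 70.9 kcal/mol barrier in electronic energy above the minimum at the reactant end of the path at ωB97M-V/def2-TZVP//B3LYP-D3(BJ)/def2-SVP in the gas phase.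

Past the top, turn to H4 and to its distances from C4 and N8: 76% into the stretch of the path in which the bonds change, the electronic energy at B3LYP-D3(BJ)/def2-SVP in the gas phase stands at 57.9 kcal/mol above the minimum at the reactant end of the path; C7-H3 is 1.13 Å long (bond order 0.88), N8-H4 is 1.41 Å long (0.47), C3-H3 is 2.11 Å long (0.05), C4-H4 is 1.36 Å long (0.45).

What became of the forecast? On the height, the blind forecast of 46.0 kcal/mol for the barrier in electronic energy above the minimum at the reactant end of the path at B3LYP-D3(BJ)/def2-SVP in the gas phase was 16.8 kcal/mol too low. The blind forecast that the transition state would be central holds: judged by how far the bond changes have come, the transition state is central. As for the two bonds of H3, the forecast that C3-H3 would change before C7-H3 along the path stays open: the calculation does not settle it. Finally the shape of the path: the forecast that the path would run in two stages does not hold: the path runs in one stage.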